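Student: How high is the barrier in the step `C/[N:8]=[N+:5](\C)[N-:4]c1cc(F)cc(F)c1.Br[C:1]#[CH:3]>>C[N:8]1[N:5](C)[N:4](c2cc(F)cc(F)c2)[C:1](Br)=[CH:3]1`, and what does its transition state look like?

Tutor: On seeing these structures the forecaster thought that N4 should be the more nucleophilic end of the dipole and that N8 should be the weaker end. The step drawn here, read from left to right, is a 1,3-dipolar cycloaddition of an azimine to an alkyne. Partner A is `C/[N:8]=[N+:5](\C)[N-:4]c1cc(F)cc(F)c1`, which bears N4, N5 and N8, and partner B is `[CH:3]#[C:1]Br`, which bears C1 and C3.

Let us read the drawing atom by atom. N4 carries the difluorophenyl ring and a formal negative charge, N5 carries a methyl group and a formal positive charge, and N8 carries the other methyl group. On the triple bond, C1 carries the bromine and C3 carries a hydrogen. Two new bonds form, N8-C3 and N4-C1, and a ring of five atoms closes in the product. N8-N5, drawn double, drops to a single bond, and the product ring keeps a double bond between C1 and C3. The drawing thus puts N4 on C1, the carbon that bears the bromine.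

The forecaster reasoned that the bromine and the aryl ring should keep the N4-C1 distance long at the transition state. It reasoned that N8 and the unsubstituted C3 could tighten their contact with greater ease, and that N8-C3 would be the shorter of the two forming bonds. The forecaster judged the dipole reasonably reactive and the alkyne only weakly activated, and it expected a moderate barrier above the complex. It thought the aryl group at N4 would have to twist to make room for the bromine, which should also weigh on that barrier. The forecaster expected intermediate bond orders and a central transition state.

Now to the calculation, beginning with the two forming bonds. The optimised saddle point has N8-C3 at 2.03 Å at the transition state. The forecast of 2.17 Å for N8-C3 was 0.14 Å too long, which counts as a hit. For the other forming bond the calculation has N4-C1 at 2.34 Å. The forecast of 2.32 Å for N4-C1 was 0.02 Å too short, which counts as a hit. In the finished ring the computed structure has N8-C3 at 1.39 Å at the product end of the path and N4-C1 at 1.44 Å.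

The saddle point itself has a single imaginary frequency of 398i cm-1. In that mode N8-C3 makes up 55% of the stretching of the two forming bonds in the imaginary mode, and N4-C1 makes up 45% of the stretching of the two forming bonds in the imaginary mode. Along the path the bonds change in one stage.

Next, how high is the climb? Energies are given in electronic energy at ωB97M-V/def2-TZVP//B3LYP-D3(BJ)/def2-SVP in the gas phase, unless something else is named, and a barrier is counted from the complex of the two partners. On the geometries optimised at B3LYP-D3(BJ)/def2-SVP, the saddle point's and those of the minima on both sides, the barrier in electronic energy above the complex of the two partners in the gas phase comes to 17.2 kcal/mol at B3LYP-D3(BJ)/def2-SVP, 16.0 kcal/mol at B3LYP-D3(BJ)/6-31G(d), 18.1 kcal/mol at M06-2X/6-31G(d), 21.1 kcal/mol at M06-2X/def2-TZVP and 20.0 kcal/mol at ωB97M-V/def2-TZVP. The blind forecast of 20.0 kcal/mol for the barrier in electronic energy above the complex of the two partners at ωB97M-V/def2-TZVP//B3LYP-D3(BJ)/def2-SVP in the gas phase was exactly right, which counts as a hit.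

What does the climb ask of each molecule? The electronic distortion energy of partner A at B3LYP-D3(BJ)/def2-SVP in the gas phase, 12.1 kcal/mol, and that of partner B, 12.6 kcal/mol, are about the same. Against this cost stands an electronic interaction energy of -13.7 kcal/mol between the two distorted partners at the transition state at B3LYP-D3(BJ)/def2-SVP in the gas phase. Beyond the saddle point comes a reaction energy in electronic energy between the minima at the two ends of the path at ωB97M-V/def2-TZVP//B3LYP-D3(BJ)/def2-SVP in the gas phase that comes to -49.0 kcal/mol.

And a surrounding medium? Going from the gas phase to a conductor-like polarizable continuum model of acetonitrile at B3LYP-D3(BJ)/def2-SVP, in electronic energy, raises the barrier, counted from the separated molecules, by 1.9 kcal/mol. Going from the gas phase to the SMD (solvation model based on density) continuum model of acetonitrile at B3LYP-D3(BJ)/def2-SVP, in electronic energy, moves the barrier, counted from the separated molecules, by 0.7 kcal/mol, which counts as about the same.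

The remaining question is the look of the saddle point. The bond orders are of Wiberg's kind, in the IAO basis and the charges are IAO charges, at B3LYP-D3(BJ)/def2-SVP. The two forming bonds show an N8-C3 bond order of 0.39 at the transition state and an N4-C1 bond order of 0.24, with a synchronicity of 0.82 at the transition state. The bonds of the dipole and the alkyne show an N8-N5 bond order of 1.28 at the transition state, an N5-N4 bond order of 1.30 and a C3-C1 bond order of 2.44. N8-C3 has made 34% of its change in bond order, and N4-C1 has made 24% of its change in bond order. On average the two forming bonds stand at 29% of their change in bond order. The blind forecast that the transition state would be central does not hold: the saddle point is early.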